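Start with what you can read off the drawing, class: `COC(=O)[c:7]1c(=O)o[cH:9][cH:6][cH:1]1.C[C:4](C=O)=[CH2:5]>>COC(=O)[C@@:7]12C(=O)O[C@@H:9]([CH:6]=[CH:1]1)[C@@:4](C)(C=O)[CH2:5]2`. In the six-membered ring of the first partner, C7 carries the ester group and stands next to the lactone carbonyl. C9 stands next to the ring oxygen, with C6 and C1 between it and C7. In the other partner, C4 carries a methyl group and the aldehyde group, and C5 is a methylene end. Two bonds form, C7-C5 and C9-C4. C5-C4, C7-C1 and C6-C9 drop to single bonds, and C1-C6 rises to a double bond. The step drawn here, read from left to right, is a Diels-Alder reaction of a 2-pyrone with an alkene.

What would you forecast from these structures alone? The forecaster reasoned that both partners were electron-poor, so that the pairing would not be strongly polarised. The barrier should go up because C7 and C4 would both become quaternary. The locked diene of the ring should help against that. The forecaster reasoned that the ring oxygen and the lactone carbonyl made C7 the more nucleophilic end of the ring. It reasoned that C5 was the most electrophilic site of the other partner. The forecaster thought the C7-C5 contact the easier one to make, with only hydrogens on C5. C7-C5 should therefore change before C9-C4. The forecaster reasoned that the gas phase offered no support for a zwitterion, so the path should run in one stage. The forecaster concluded that a moderately exothermic step should have a central transition state.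

Now the calculation, in which energies are given in electronic energy at B3LYP-D3(BJ)/def2-SVP in the gas phase, unless something else is named, and a barrier is counted from the complex of the two partners. Bond orders are Wiberg bond orders in the IAO basis. On the path, keep your eye on C7-C5 and C9-C4. 1% into the stretch of the path in which the bonds change, the electronic energy at B3LYP-D3(BJ)/def2-SVP in the gas phase stands at 9.4 kcal/mol above the complex of the two partners; C7-C5 is 2.63 Å long (bond order 0.06), C9-C4 is 2.82 Å long (0.03).

Where does the transition state lie? The transition state lies at 51% of the stretch of the path in which the bonds change. How high is the barrier? The calculation gives a barrier in electronic energy above the complex of the two partners at ωB97M-V/def2-TZVP//B3LYP-D3(BJ)/def2-SVP in the gas phase that comes to 24.8 kcal/mol. The path itself has a barrier in electronic energy above the complex of the two partners at B3LYP-D3(BJ)/def2-SVP in the gas phase that comes to 22.6 kcal/mol. The blind forecast of 21.0 kcal/mol for the barrier in electronic energy above the complex of the two partners at B3LYP-D3(BJ)/def2-SVP in the gas phase came out 1.6 kcal/mol too low, which counts as a hit. On the position of the saddle, the blind forecast that the transition state would be central holds: the two forming bonds have made 42% of their change in bond order at the transition state, on average: by that measure (under 40% early, over 60% late) it is central; where it lies on the way, in per cent of the stretch, is another measure.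

Do C7-C5 and C9-C4 change together or one after the other? The blind forecast that C7-C5 would change before C9-C4 along the path has the numbers leaning in its favour: they put C7-C5 ahead, though not by enough on every measure for a firm call. And how many stages does the path take? The forecast that the path would run in one stage holds: along the path the bonds change in one stage.

Then look at C7-C5 and C9-C4 again. 74% into the stretch of the path in which the bonds change, the electronic energy at B3LYP-D3(BJ)/def2-SVP in the gas phase stands at 13.5 kcal/mol above the complex of the two partners; C7-C5 is 1.82 Å long (bond order 0.77), C9-C4 is 2.03 Å long (0.62). At 74% of that stretch the path is not yet at its end: the energy there lies 25.7 kcal/mol above the minimum at the product end of the path. The step has a reaction energy of -12.2 kcal/mol in electronic energy between the minima at the two ends of the path at B3LYP-D3(BJ)/def2-SVP in the gas phase. On the same geometries the more reliable ωB97M-V/def2-TZVP gives this step a reaction energy of -21.1 kcal/mol.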